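Student: In this loss of dinitrogen, which bonds change, and what sits at the atoms that react?

Tutor: Let us read the groups at the reacting atoms straight off the drawing: `COC[C:7]1=[CH:8][CH2:3][N:5]=[N:6][C@H:4]1C>>COC/[C:7]([CH:8]=[CH2:3])=[CH:4]\C.[N:5]#[N:6]`. The step drawn here, read from left to right, is a retro-Diels-Alder loss of dinitrogen from a 3,6-dihydropyridazine to a diene.

The reactant is a six-membered ring of four carbons and two nitrogens. C3 is a methylene group bonded to N5, and N5 is doubly bonded to N6. N6 is bonded to C4, which bears one hydrogen and a methyl group and is a stereocentre as drawn. C7 stands next to C4, carries a methoxymethyl group, and is doubly bonded to C8, a carbon with one hydrogen.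

Two bonds break: C3-N5 and C4-N6. N5 and N6 leave as dinitrogen, and the N6-N5 bond rises to a triple bond. C3-C8 rises to a double bond, C7-C4 rises to a double bond, and C8-C7 drops to a single bond. The open-chain product runs C3, C8, C7, C4, with C3 as its methylene end. C4 is a stereocentre no longer, and the C7-C4 bond is drawn with a defined geometry.

Barriers are told in electronic energy, at B3LYP-D3(BJ)/def2-SVP; nothing was optimised in a solvent model: the gas-phase geometries are kept, and the energy in such a model is computed on them as they are; as its zero a barrier has the reactant at its lowest located minimum. For this step a barrier of 8.4 kcal/mol in the gas phase stands beside one of 10.5 kcal/mol in a conductor-like polarizable continuum model of acetonitrile: the change of medium shifts the barrier by +2.1 kcal/mol. Among the steps counted for the class, 345 in all, the same change of medium shifts the barrier by +1.9 kcal/mol in the median, and by +0.8 kcal/mol to +2.3 kcal/mol in eight of ten; this step is one of the counted; it lies within that span. Should a further step of the class come up, the barrier in the conductor-like model of acetonitrile is estimated as the one in the gas phase plus 1.9 kcal/mol; the margin that goes with the estimate is 1.1 kcal/mol (so far does the span reach from its median); the margin is on the shift alone, not on how true the continuum model is; at 1.1 kcal/mol the margin is over half of the median's 1.9 kcal/mol: the rule says which way the barrier shifts rather than how far. Taking this step as the case, 8.4 kcal/mol plus 1.9 kcal/mol is 10.3 kcal/mol, while the conductor-like model of acetonitrile gives 10.5 kcal/mol; the gap, 0.2 kcal/mol, lies inside the margin; without the 1.9 kcal/mol of the rule the gap is 2.1 kcal/mol.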